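The bonds to be made and broken in `CC(C)[C:5]([CH-:1][N+:4]#[C:2]C)=[C:3](C)[CH3:7]>>CC(C)/[C:5](=[CH:1]/[N:4]=[CH:2]/C)[C:3](C)=[CH2:7]` are H7-C2, which forms, and H7-C7, which breaks. The step drawn here, read from left to right, is a [1,6] shift of hydrogen from a methyl group, cis to the dipole on the far carbon of the vinyl group, to the nitrile carbon of a C-vinyl nitrile ylide, giving a 2-azatriene. The reactant `C[C:2]#[N+:4][CH-:1][C:5](=[C:3](C)[CH3:7])C(C)C` is drawn with two formal charges, plus on N4 and minus on C1, and C1 carries one hydrogen. N4 stands between C1 and C2 and is triply bonded to C2, which carries a methyl group. C1 is bonded to C5, which holds an isopropyl group and a double bond to C3. C3 carries two methyl groups, and the carbon of one of them is C7, the atom that holds H7. The atoms C7, C3, C5, C1, N4 and C2 form one open chain in that order, with H7 on one end of it in the reactant and on the other end in the product `[CH2:7]=[C:3](C)/[C:5](=[CH:1]\[N:4]=[CH:2]\C)C(C)C`. That product is drawn with no formal charges. Its C2 bears the former H7 and a methyl group and is doubly bonded to N4. C7 becomes a methylene end as C7-C3 rises to a double bond. C3-C5 drops to a single bond, and C5-C1 rises to a double bond. Barriers are told in electronic energy, at B3LYP-D3(BJ)/def2-SVP; a solvent model enters by single points alone, on the geometries optimised in the gas phase; a barrier is counted from the reactant at its lowest located minimum. For this step the calculation gives a barrier of 10.2 kcal/mol in the gas phase and of 10.9 kcal/mol in a conductor-like polarizable continuum model of acetonitrile, and the shift is +0.7 kcal/mol. Taking the 166 counted steps of the class together, this change of medium moves the barrier by +1.2 kcal/mol in the median; +0.8 kcal/mol to +1.5 kcal/mol covers eight of ten steps; this step is one of the counted; it lies below that span. Should a further step of the class come up, the barrier in the gas phase plus 1.2 kcal/mol serves as the estimate of the one in the conductor-like model of acetonitrile, plus or minus 0.4 kcal/mol (so far does the span reach from its median); what the margin covers is the shift's spread among the counted steps, not a model's error. This step's barrier by the rule is 10.2 kcal/mol plus 1.2 kcal/mol, which is 11.4 kcal/mol; the calculation in the conductor-like model of acetonitrile gives 10.9 kcal/mol, and that leaves 0.5 kcal/mol, outside the margin; the barrier in the gas phase, left as it is, lies 0.7 kcal/mol from the value computed in the conductor-like model of acetonitrile.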